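Start with the groups, straight off the drawing of `[CH:1]#[N+:5][O-:4].FC(F)(F)/[N:9]=[CH:3]/c1ccccc1>>FC(F)(F)[N:9]1[CH:1]=[N:5][O:4][C@H:3]1c1ccccc1`. N9 carries a trifluoromethyl group, and C3, its partner across the double bond, carries a phenyl ring and one hydrogen. In the other molecule, C1 carries one hydrogen and a triple bond to N5. N5 stands between C1 and O4, with a formal positive charge on N5 and a formal negative charge on O4. The step drawn here, read from left to right, is a 1,3-dipolar cycloaddition of a nitrile oxide to an imine.

So the chain of three atoms, C1, N5 and O4, meets the pair N9 and C3, and the two ends of the chain are the atoms that bond. Two bonds form. C1-N9 forms, so the carbon end of the chain is joined to the nitrogen that carries the trifluoromethyl group. O4-C3 forms, so the oxygen end is joined to the carbon that carries the phenyl ring. N9-C3 drops to a single bond. C1-N5, drawn triple in the reactant, is drawn double in the product. The bond between N5 and O4 is drawn single on both sides, and the formal charges on those two atoms are gone from the product. Every atom of both reactants stays on board: two molecules give one.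

New in the product is a neutral ring of five atoms, closed by C1-N9 and O4-C3. N9 is now a ring nitrogen with three single bonds, one of them to the trifluoromethyl group, and C3 is a stereocentre, drawn as one configuration, bearing O4, N9, the phenyl ring and its hydrogen.

Gas phase, electronic energies, barriers from the separated molecules; the geometries come from B3LYP-D3(BJ)/def2-SVP. This step's barrier reads 16.2 kcal/mol at B3LYP/def2-SVP and 9.5 kcal/mol at B3LYP-D3(BJ)/def2-SVP, a move by -6.7 kcal/mol. The class's own record, 57 steps computed alike: a median move of -7.9 kcal/mol, eight of ten from -9.2 kcal/mol to -5.7 kcal/mol: this step lies inside that span. Add the class's median to a barrier at B3LYP/def2-SVP: in eight of ten or more of these steps the sum lay within 2.2 kcal/mol of the barrier at B3LYP-D3(BJ)/def2-SVP; on a next step of the class allow for as much. This step's own sum, 8.3 kcal/mol, misses its barrier at B3LYP-D3(BJ)/def2-SVP by 1.2 kcal/mol: within the allowance; taken as it is, the barrier at B3LYP/def2-SVP misses that at B3LYP-D3(BJ)/def2-SVP by 6.7 kcal/mol; this step is one of the 57 steps counted.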